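`C[C:1](C)=[N+:8]=[N-:2].CS(=O)(=O)/[CH:7]=[CH:5]/C`

Two methyl groups sit on C1, the carbon end of the three-atom chain in `C[C:1](C)=[N+:8]=[N-:2]`. N8 stands at the centre of that chain with a formal plus charge, and N2 stands at its other end with a formal minus charge. C1 carries no hydrogen.

In `CS(=O)(=O)/[CH:7]=[CH:5]/C` a double bond joins C7 and C5. C7 bears the methylsulfonyl group and one hydrogen, C5 bears a methyl group and one hydrogen, and the double bond is drawn trans.

Which atoms of these two molecules end up joined? The product answers that: `CS(=O)(=O)[C@@H:7]1[C:1](C)(C)[N:8]=[N:2][C@H:5]1C`. C1 is bonded to C7 there, and N2 is bonded to C5. The carbon with the two methyl groups thus stands next to the carbon with the methylsulfonyl group, and the terminal nitrogen stands next to the carbon with the single methyl group.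

What kind of structure results? Going round the product, the atoms run C7, C1, N8, N2, C5 and back to C7. That makes a five-membered ring with two neighbouring nitrogens.

What becomes of the multiple bonds? C1-N8 drops to a single bond. C7-C5 drops to a single bond. The two nitrogens stay joined by a double bond as drawn, and the formal charges are gone from N8 and N2.

What happens to the groups? Each keeps its place: the methylsulfonyl group on C7, the methyl group on C5, the two methyl groups on C1. The sulfur and its two oxygens take part in no bond change as drawn. C7 and C5 are stereocentres in the product, and every atom of both molecules is found there.

How many bonds are new? Two bonds form, C1-C7 and N2-C5, in the same step, and none breaks.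

How high is the climb to the saddle point of this step?

No structure was relaxed in a solvent: each number there rests on single points at the gas-phase geometries and is set against the gas phase; energies are electronic, at B3LYP-D3(BJ)/def2-SVP, the barrier counted from the complex of the two partners; 0.5 kcal/mol or less counts as about the same. The calculation gives this step a barrier of 12.3 kcal/mol in the gas phase.

Acetonitrile lowers the barrier by 0.5 kcal/mol in the conductor-like model and lowers it by 0.4 kcal/mol in SMD: both count as about the same as in the gas phase. Toluene lowers the barrier by 0.2 kcal/mol in the conductor-like model and leaves it unchanged to the tenth of a kcal/mol in SMD: both count as about the same as in the gas phase. In the conductor-like model the barrier comes out about the same in acetonitrile and in toluene: 0.3 kcal/mol apart.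

By charge is meant the IAO charge. The labelled atoms are, as drawn, C1, N8 and N2 of the one molecule and C7 and C5 of the other; C1-C7 and N2-C5 form at them, while C1-N8 and C7-C5 each drop to a single bond. At the transition state the labelled atoms bear about as much charge, signs aside, as at the reactant end of the path. In every 100 steps computed alike whose labelled atoms bear about as much charge, signs aside, at the transition state, acetonitrile in the conductor-like model lowers the barrier in 55, raises it in 12 and leaves it about the same in 33: this step belongs to the 33 with about the same barrier; in SMD acetonitrile leaves this step's barrier about the same.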